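Question: in the step `CCO[C:4]1=[CH:2][C@@H:8](c2ccccc2)[S:6](=O)(=O)[CH2:1]1>>CCO[C:4](/[CH:2]=[CH:8]\c1ccccc1)=[CH2:1].O=[S:6]=O`, what is each molecule, which bonds change between the labelled atoms, and what sits at the reacting atoms?

Answer: in the reactant `CCO[C:4]1=[CH:2][C@@H:8](c2ccccc2)[S:6](=O)(=O)[CH2:1]1`, S6 carries two oxo oxygens and is bonded to C8 and C1; C8 bears a phenyl group and one hydrogen, C1 is a methylene carbon, C4 bears an ethoxy group through its oxygen, and C2 bears one hydrogen. As drawn, from left to right, this step is a cheletropic loss of sulfur dioxide from a 3-sulfolene to a diene. The reactant has a five-membered ring. Its one ring double bond joins C4 and C2, and C8 is a stereocentre, drawn with a single defined configuration.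

The product side holds two separate molecules: the open-chain diene `[CH2:1]=[C:4](/[CH:2]=[CH:8]\c1ccccc1)OCC` and sulfur dioxide `O=[S:6]=O`, the latter made up of S6 and its two oxygens. C8-S6 breaks, and C1-S6 breaks in the same step. On the product side, no pair of atoms is newly joined. C8-C2 rises to a double bond. C4-C1 rises to a double bond. C2-C4 drops to a single bond. The carbon chain of the diene runs from C1 through C4 and C2 to C8. C1 is now a methylene end, doubly bonded to C4, which bears the ethoxy group. C8 is now a doubly bonded carbon with its phenyl group and one hydrogen, and its stereocentre is gone. The C8-C2 double bond is drawn Z, with C4 and the phenyl group on the same side.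

Electronic energies in the gas phase are used throughout; by reaction energy is meant the difference between the separate, relaxed molecules of the two sides; one set of geometries, optimised at B3LYP-D3(BJ)/def2-SVP, serves both levels. The reaction energy of this step is 9.4 kcal/mol at B3LYP-D3(BJ)/def2-SVP, 19.0 kcal/mol at ωB97M-V/def2-TZVP; the shift is +9.6 kcal/mol. For this class (493 counted steps), the median shift is +8.8 kcal/mol and eight of ten fall between +7.6 kcal/mol and +10.1 kcal/mol; among those counted, this step lies inside that span. As to a further step of the class, the estimate of the reaction energy at ωB97M-V/def2-TZVP is the value at B3LYP-D3(BJ)/def2-SVP plus 8.8 kcal/mol, usually to within 1.3 kcal/mol, as far as that span reaches from the median; what the margin covers is the shift's spread among the counted steps, not the error of either level. On this step: 9.4 kcal/mol plus 8.8 kcal/mol gives 18.2 kcal/mol, where ωB97M-V/def2-TZVP gives 19.0 kcal/mol; the difference, 0.8 kcal/mol, is inside the margin.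

How often such an estimate holds was counted on some computed cases of the class; for further cases it may hold less often.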